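Begin at the reactant end of the path, where every bond stands as drawn, and believe only what the structures show: `CC(C)[C:9]#[N+:1][O-:3].CCO[C:4]#[CH:2]>>CCO[c:4]1[c:9](C(C)C)[n:1][o:3][cH:2]1`.

As drawn, from left to right, this step is a 1,3-dipolar cycloaddition of a nitrile oxide to an alkyne.

Read the left side atom by atom. In one molecule, C9 carries an isopropyl group and is triply bonded to N1; N1 carries the positive charge and is joined to O3, which carries the negative charge. In the other molecule, C4 carries an ethoxy group through its oxygen and is triply bonded to C2, and C2 carries a hydrogen. Now the right side. C9, N1, O3, C2 and C4 stand in a ring of five atoms, with the ethoxy group on C4, the isopropyl group on C9 and the hydrogen on C2. Two bonds form, C9-C4 and O3-C2, and neither exists on the left.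

The drawing leaves open the height of the barrier, the place of the transition state on the path, and the state of C9-C4 and O3-C2 along the way. None of that can be taken on trust, so each goes to the calculation in turn.

Two conventions come first, for anyone who checks the numbers. Here energies are given in electronic energy at B3LYP-D3(BJ)/def2-SVP in the gas phase and a barrier is counted from the complex of the two partners, unless something else is named. Likewise, the bond orders are of Wiberg's kind, in the IAO basis.

Where, then, does the transition state lie? The transition state comes at 24% of the stretch of the path in which the bonds change. And how much of the bond change has happened by then? Judged by how far the bond changes have come at the transition state, 20% on average (under 40% early, over 60% late), the transition state is early; the per cent of the stretch says where it lies on the way, which is another measure.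

Look past the average at the atoms themselves. What are the distances C9-C4 and O3-C2, and what is the energy beside them? At 24% of the stretch of the path in which the bonds change, the electronic energy at B3LYP-D3(BJ)/def2-SVP in the gas phase is 15.5 kcal/mol above the complex of the two partners, with C9-C4 at 2.18 Å (bond order 0.26), O3-C2 at 2.40 Å (0.20).

A distance is one thing and a cost another. How high is the barrier? The calculation finds a barrier of 15.5 kcal/mol at B3LYP-D3(BJ)/def2-SVP in the gas phase, in electronic energy, above the complex of the two partners. Beside it stands a barrier of 19.1 kcal/mol at ωB97M-V/def2-TZVP//B3LYP-D3(BJ)/def2-SVP in the gas phase, in electronic energy, above the complex of the two partners. The path has a single stage.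

A sceptic still presses on the two new contacts. Do C9-C4 and O3-C2 ever grow into real bonds, or is that the drawing's claim alone? At 99% of the stretch of the path in which the bonds change, the electronic energy at B3LYP-D3(BJ)/def2-SVP in the gas phase is 66.4 kcal/mol below the complex of the two partners, with C9-C4 at 1.47 Å (bond order 1.12), O3-C2 at 1.47 Å (1.04).

At 99% of that stretch the path is not yet at its end: the energy there lies 12.0 kcal/mol above the minimum at the product end of the path. The calculation gives a -78.4 kcal/mol reaction energy at B3LYP-D3(BJ)/def2-SVP in the gas phase, in electronic energy, between the minima at the two ends of the path.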